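`C[C:3](=O)[O:8]/[CH:2]=[CH:9]\[C:7](c1ccccn1)=[O:4]>>C[C:3](=O)[O:4]/[C:7](c1ccccn1)=[CH:9]\[CH:2]=[O:8]`

`C[C:3](=O)[O:8]/[CH:2]=[CH:9]\[C:7](C1CCC1)=[O:4]>>C[C:3](=O)[O:4]/[C:7](C1CCC1)=[CH:9]\[CH:2]=[O:8]`

Read from left to right, both reactions drawn here are of one class: each is a 1,5-shift of an acyl group between the two oxygens of an enol ester of a 1,3-dicarbonyl compound.

The single change between the two structures is the group on C7. The 2-pyridyl member carries there a six-membered ring with one nitrogen atom, bonded to C7 through the ring carbon next to that nitrogen; the cyclobutyl member carries a four-membered ring of carbon atoms. The rest of the two molecules is drawn alike. Each reactant is an enol ester of acetic acid: the acetyl carbon C3 is bonded to O8, O8 to the alkene carbon C2, C2 by a double bond to C9, and C9 to the ketone carbon C7, whose carbonyl oxygen is O4. In both reactions O4-C3 forms and O8-C3 breaks. In the same step C7-C9 rises to a double bond, C2-O8 rises to a double bond, O4-C7 drops to a single bond and C9-C2 drops to a single bond. C7 keeps the same neighbours from reactant to product, and it stands next to O4, the oxygen that receives the new bond. Each product is again an enol ester, with its acetyl group on O4, and C2 is now an aldehyde carbon with O8 as its carbonyl oxygen.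

Electronic energy and the level B3LYP-D3(BJ)/def2-SVP apply to every barrier here; one set of geometries, from the gas phase, serves both media; a barrier means, for both members, the height above the reactant at its lowest located minimum; two barriers that lie 1.0 kcal/mol or less apart count as too close to call.

In the gas phase one finds a barrier of 14.4 kcal/mol for the 2-pyridyl member and of 16.8 kcal/mol for the cyclobutyl member; between the two lies a gap of 2.4 kcal/mol, the 2-pyridyl member being the lower.

In a conductor-like polarizable continuum model of acetonitrile the calculation gives 15.5 kcal/mol for the 2-pyridyl member and 17.7 kcal/mol for the cyclobutyl member: the two lie 2.2 kcal/mol apart, and the 2-pyridyl member has the lower barrier.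

Set against the gas phase, the conductor-like model of acetonitrile moves the 2-pyridyl member's barrier by +1.1 kcal/mol and the cyclobutyl member's by +0.9 kcal/mol: the gap (the cyclobutyl member's barrier less the 2-pyridyl member's) goes from +2.4 kcal/mol to +2.2 kcal/mol and so moves by 0.2 kcal/mol.

Taking the counted pairs of the class together, 311 pairs of 235 reactions, a gap moves by 0.3 kcal/mol in the median where a barrier moves by 0.5 kcal/mol (sizes alone), and by 0.8 kcal/mol or less in eight pairs of ten; where the gap is called in the gas phase, in 175 pairs, the order holds in the conductor-like model of acetonitrile in 149, turns in none and is too close to call in 26; the count takes in this pair too.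

With a further pair of the class in view, the gap in the gas phase carries over to the conductor-like model of acetonitrile as it is, within 0.8 kcal/mol in eight cases of ten; the barriers themselves move somewhat further: 0.5 kcal/mol in the median against 0.3 kcal/mol, less than twice as far; how true the continuum model is lies outside these numbers.

For this pair the gap's move is 0.2 kcal/mol: within the 0.8 kcal/mol that covers eight cases of ten; the order of the two holds, with the 2-pyridyl member the lower in the gas phase as in the conductor-like model of acetonitrile.

How often such an estimate holds was counted on some computed cases of the class; for further cases it may hold less often.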